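A: How high is the barrier for this cobalt complex?

B: Start from the drawing. `[CoH:6]<-1(<-[C-]#[O+])(<-[C-:4]#[O+])(<-[CH:5](C[C@@H](O)[C@H]2O[C@@H](n3c4c(c(N)ncn4)c(cc3)=O)[C@H](O)[C@@H]2O)=[CH2:3]1)<-[P:1](C)(C)c1ccccc1>>[Co:6](<-[P:1](C)(c1ccccc1)C)(<-[C-:4]#[O+])([C@@H:5]([CH3:3])C[C@H]([C@@H]1[C@H]([C@H]([C@@H](O1)n1ccc(c2c1ncnc2N)=O)O)O)O)<-[C-]#[O+]`

A: What sits on the metal?

B: At the start Co6 holds dimethylphenylphosphine and two carbon monoxide ligands. C4 is the carbon of one carbon monoxide. Co6 also holds the hydride H6 and the alkene C5-C3, where C3 is a methylene. C5 carries a carbon chain with a hydroxyl group, and that chain ends in a nucleoside: a five-membered sugar ring with hydroxyl groups, joined to a base of fused six-membered rings that bears an amino group and a ketone.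

A: What happens to the hydride?

B: What happens here is a hydride shift from cobalt to the end carbon of a bound alkene. C3-H6 forms while Co6-H6 and Co6-C3 turn into an agostic contact. It is not drawn, but at the end H6 and C3 are still held by Co6, an agostic contact.

A: How was the step computed?

B: A neural network potential named OrbMol v2 supplied energies and structures; OrbMol v2 was fitted to ωB97M-V/def2-TZVPD, and a small network taught at this level on like steps corrected energies and geometries alike. All three points were calculated with paired spins, as a singlet.

A: How do the groups around H6 stand?

B: At the start P1 stands beside H6 on Co6, and at the end it still stands beside H6. The alkene starts turned across the bond from Co6 to H6 and must line up on the way.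

A: What did the forecast say?

B: The forecaster saw the structures, the type of step, the method and a remark on the start, and no number. The forecaster read the start as a saturated hydride whose alkene was only moderately held, the carbonyls having already drawn off much of the back-donation, and it judged that the needed turn would not cost much. It reasoned that the electron-rich phosphine beside the hydrogen strengthened the metal-hydrogen bond a little and crowded the side of migration, which pushed the barrier up modestly. It recalled that hydride migration on this metal tends to be easy, the spherical orbital of hydrogen being able to bond in both directions at once. Against that, it weighed the strain of placing the substituted carbon C5 on the metal in a crowded coordination sphere. It expected an unsaturated alkyl product, probably eased by an agostic contact from the new methyl group, and judged the step about thermoneutral or mildly uphill. From all this it settled on a moderate barrier. It placed the saddle point early to central, with the hydrogen still mainly on cobalt, the bond to cobalt only a little stretched and the new bond to carbon still long.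

A: And what did the calculation find?

B: The measure is gas-phase electronic energy, from the starting form. The step takes a climb of 10.9 kcal/mol to the saddle point. The barrier rests on one starting conformer. For the barrier the guess came to 12.0 kcal/mol, 1.1 kcal/mol too high. The end lies at -0.1 kcal/mol against the start, which counts as level.

A: How do the moving atoms travel?

B: Co6-H6 is 1.47 Å at the outset, 1.49 Å at the top and 1.74 Å at the finish. The forecast of 1.54 Å for Co6-H6 in the transition structure turned out 0.05 Å too long. C3-H6 passes from 1.66 Å at the top to 1.17 Å at the finish. The guess for C3-H6 in the transition state, 1.70 Å, came out 0.04 Å too long. Co6-C3 passes from 2.06 Å through 2.10 Å at the top to 2.20 Å. At the outset C5-C3 is 1.40 Å, at the top 1.41 Å, at the finish 1.50 Å. Co6-C5 moves from 2.05 Å at the top to 1.96 Å at the finish.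

A: And the ligands that stay?

B: Co6-P1 is 2.15 Å at the outset, 2.20 Å at the top and 2.20 Å at the finish. Co6-C4 is 1.80 Å at the outset, 1.77 Å at the top and 1.75 Å at the finish.

A: What limits these figures?

B: Forms with the ligands rearranged were not computed. No other reactive group of the molecule was tested. Zero-point energy is left out of the electronic energies, and a hydrogen moves in this step. Which carbon ends on cobalt was set by the drawing and not found by the calculation.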